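The forecaster had structures and nothing else. It had the drawn molecules, the bonds that change, the level and the medium. It had no number of the calculation. I start where it started, from the drawing.

Here is the step: `C[C:6](C)=[S+:1][O-:5].c1coc([C:8]2=[CH:2]CCC2)n1>>C[C:6]1(C)[S:1][O:5][C@@:8]2(c3ncco3)CCC[C@@H:2]12`. The step drawn here, read from left to right, is a 1,3-dipolar cycloaddition of a sulfine (a thiocarbonyl oxide) to an alkene. Partner A is `C[C:6](C)=[S+:1][O-:5]`, which bears S1, O5 and C6, and partner B is `[CH:2]1=[C:8](c2ncco2)CCC1`, which bears C2 and C8.

I read partner A. C6 carries two methyl groups and is double-bonded to S1. S1 bears a formal positive charge. O5, attached to S1, bears a formal negative charge. Now partner B. Its five-membered carbon ring holds the double bond C2-C8. C8 bears the oxazole ring, and C2 bears one hydrogen.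

Now the product. C6-C2 forms. O5-C8 forms. C2-C8 drops to a single bond, and C6-S1 does too. The new ring runs through C6, S1, O5, C8 and C2. That much I can read off the drawing.

What would someone expect from the drawing alone? The forecaster reasoned that the carbon end of partner A should attack C2, the less substituted alkene carbon. It concluded that C6-C2 would be the better developed of the two new bonds. The forecaster argued that the oxazole ring on C8 could stabilise positive or radical character there. It expected O5-C8 to lag noticeably. The forecaster guessed a length for each forming bond, and it expected O5-C8 to be clearly the longer. It guessed a figure for the barrier above the complex of the two partners. The forecaster reasoned that one bond partly made and the other still long would put the overall bonding midway between reactant and product. It concluded that the transition state would be central.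

Now the calculation. I begin with the saddle point itself. The calculation locates it with a single imaginary frequency of 394i cm-1. Along the path the bonds change in one stage.

How high is the climb? The level is ωB97M-V/def2-TZVP//B3LYP-D3(BJ)/def2-SVP in the gas phase and the energies are given in electronic energy, unless something else is named; a barrier is counted from the complex of the two partners. Five levels now go over the same structures. With the saddle point and the minima on both sides kept as optimised at B3LYP-D3(BJ)/def2-SVP, the barrier in electronic energy above the complex of the two partners in the gas phase comes to 18.4 kcal/mol at B3LYP-D3(BJ)/def2-SVP, 22.0 kcal/mol at M06-2X/6-311+G(d,p), 23.1 kcal/mol at PBE0-D3(BJ)/def2-TZVP, 23.6 kcal/mol at ωB97X-D/6-311+G(d,p) and 27.0 kcal/mol at ωB97M-V/def2-TZVP. The blind forecast of 18.0 kcal/mol for the barrier in electronic energy above the complex of the two partners at ωB97M-V/def2-TZVP//B3LYP-D3(BJ)/def2-SVP in the gas phase was 9.0 kcal/mol too low.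

Next I ask what each partner pays to reach that geometry. The electronic distortion energy of partner B at B3LYP-D3(BJ)/def2-SVP in the gas phase, 10.8 kcal/mol, is smaller than that of partner A, 20.0 kcal/mol. Set against this stands an electronic interaction energy of -21.6 kcal/mol between the two distorted partners at the transition state at B3LYP-D3(BJ)/def2-SVP in the gas phase. I look past the saddle point once, and then I leave the energies. The step as a whole comes with a reaction energy in electronic energy between the minima at the two ends of the path at ωB97M-V/def2-TZVP//B3LYP-D3(BJ)/def2-SVP in the gas phase that comes to -22.2 kcal/mol.

Now the lengths. I take the carbon-carbon contact. The finished bond appears as C6-C2 measuring 1.56 Å at the product end of the path. The optimised saddle point has C6-C2 measuring 2.13 Å at the transition state. The forecast of 2.15 Å for C6-C2 was 0.02 Å too long, which counts as a hit.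

I turn to the carbon-oxygen contact. The finished bond appears as O5-C8 measuring 1.44 Å at the product end of the path. The optimised saddle point has O5-C8 measuring 2.32 Å at the transition state. The forecast of 2.45 Å for O5-C8 was 0.13 Å too long, which counts as a hit.

Lengths alone leave one question open. How far has each bond come? Bond orders are Wiberg bond orders in the IAO basis and charges are IAO charges, at B3LYP-D3(BJ)/def2-SVP. On partner A, I note C6 with a charge of -0.18 e at the reactant end of the path and C6 with a charge of -0.09 e at the transition state. The two new bonds appear as C6-C2 with a bond order of 0.45 and O5-C8 with a bond order of 0.24. The other three bonds of the ring appear as C6-S1 with a bond order of 1.20, C2-C8 with a bond order of 1.38 and S1-O5 with a bond order of 1.15. At the transition state, C6-C2 is further along than O5-C8. The motion across the saddle point gives one more reading: of the stretching of the two forming bonds in the imaginary mode, C6-C2 makes up 71%. Now I put each new bond on a scale from start to finish. C6-C2 has made 46% of its change in bond order at the transition state. O5-C8 has made 26% of its change in bond order. The two forming bonds have made 36% of their change in bond order on average. The blind forecast that the transition state would be central does not hold: the transition state is early.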